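The forecaster could see the two drawn structures, the bonds that change, the level of theory and the medium; it could see no energy, no length and no geometry of the saddle point. The reactant is `C=[C:9]1N[C:7]1(N)[C:8](C)(C)[NH2:4]` and the product is `C=[C:9](N[C:7](N)=[C:8](C)C)[NH2:4]`. In the reactant C7 and C9 sit in a three-membered ring with a nitrogen atom; C9 carries an exocyclic methylene group, C7 carries an amino group and the carbon C8, and C8 carries two methyl groups and the amino nitrogen N4. Between reactant and product C7-C9 breaks, C8-N4 breaks and C9-N4 forms. In the product the three-membered ring is gone, and C7-C8 rises to a double bond. The four reacting atoms form a ring of four at the transition state.

From these drawings the forecaster reasoned that the opening of the small ring and the shift of the amino group would happen in one event. It reasoned that the amino group on C7 would support C7 as the ring bond stretches. It thought that the methylene group on C9 would let C9 take up the incoming nitrogen. The two methyl groups on C8 were thought to weaken the bond from C8 to N4. Against these aids, the forecaster argued that a thermal shift of nitrogen over three carbon atoms would be electronically unfavourable. It reasoned further that two bonds would have to give before the new one could pay for them, and that opening the small ring should take something off the cost. The barrier was guessed on that balance. For the geometry, the forecaster pictured a ring bond stretched a good deal beyond its normal length. It pictured the amino nitrogen as clearly detached from C8 yet within contact. The forecaster judged that advanced breaking together with a strongly energy-releasing step should give a central transition state.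

The geometry of the saddle point comes next. The calculation gives lengths of 1.62 Å for C7-C9 and 1.81 Å for C8-N4 and 1.51 Å for C9-N4 at the transition state. On the old and the new bond of N4: C8-N4 at the transition state, 1.81 Å, is longer than C9-N4, 1.51 Å. A note on terms belongs at this point: charges are IAO charges and bond orders are Wiberg bond orders in the IAO basis, at B3LYP-D3(BJ)/def2-SVP on the data set's geometries. For the new bond the calculation gives a bond order of 0.86 for C9-N4 at the transition state, and for the bond between the two carbon atoms that end as an alkene it gives a bond order of 1.04 for C7-C8. On the two breaking bonds: the bond order of C7-C9 at the transition state, 0.64, and that of C8-N4, 0.61, are about the same. Expressed as shares of the change between the two sides, C9-N4 has made 75% of its change in bond order at the transition state, whereas C7-C9 has made 34% of its change in bond order and C8-N4 has made 39% of its change in bond order. The forecaster's guess that the old bonds would have to give first does not hold: the new bond is ahead of both. On average the three forming and breaking bonds stand at 49% of their change in bond order.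

The question of height needs a convention: unless something else is named, an energy here is an electronic energy at B3LYP-D3/TZVP in the gas phase, and a barrier is counted from the reactant as the data set optimised it on its own. The energies are the RGD1 data set's own, at B3LYP-D3/TZVP; the set assigned the saddle point to this reaction with a trained classifier and reports no path followed from it at a DFT level; bond orders and charges are ours, at B3LYP-D3(BJ)/def2-SVP on the data set's geometries. The data set lists this step in the opposite direction: the side told here as the reactant is the one that it lists as the product, and the barrier told here is counted from the data set's own energies of the saddle point and of that side. For the step as told here the calculation gives a barrier of 63.7 kcal/mol in electronic energy at B3LYP-D3/TZVP in the gas phase (above the reactant as the data set optimised it on its own). Between the two sides it gives a reaction energy of -25.8 kcal/mol in electronic energy at B3LYP-D3/TZVP in the gas phase (between the molecules of the two sides, each as the data set optimised it on its own). For the back reaction the calculation gives a reverse barrier in electronic energy at B3LYP-D3/TZVP in the gas phase (above the product as the data set optimised it on its own) that comes to 89.5 kcal/mol.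

What remains is the comparison, item by item. On the ring bond: the blind forecast of 2.05 Å for C7-C9 at the transition state is 0.43 Å longer than the calculated value. On the bond from the quaternary carbon to nitrogen: the forecast of 1.95 Å for C8-N4 is 0.14 Å longer than the calculated value and counts as a hit. On the position of the saddle point: the blind forecast that the transition state would be central holds: the transition state is central. On the barrier: the blind forecast of 38.0 kcal/mol for the barrier in electronic energy at B3LYP-D3/TZVP in the gas phase (above the reactant as the data set optimised it on its own) lies 25.7 kcal/mol under the calculated value.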